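How far along its path does the saddle point lie when this bicyclic adduct loses carbon dioxide, and where does that place the step among its like?

At the reactant end of the path, before any bond has started to change, every atom belongs to one molecule, and the reaction as drawn runs `CC(=O)[C:9]1=[CH:3][C@@:4]2(C)[CH:6]=[CH:7][C@@H:1]1[C:10](=O)[O:2]2>>CC(=O)[c:9]1[cH:1][cH:7][cH:6][c:4](C)[cH:3]1.O=[C:10]=[O:2]`.

The step drawn here, read from left to right, is a retro-Diels-Alder loss of carbon dioxide from the bicyclic adduct of a 2-pyrone and an alkyne.

The reactant `CC(=O)[C:9]1=[CH:3][C@@:4]2(C)[CH:6]=[CH:7][C@@H:1]1[C:10](=O)[O:2]2` is a bicycle with the bridgehead atoms C1 and C4. Three bridges of two atoms each join them. One bridge is C9 and C3, linked by a double bond. The second is C7 and C6, also linked by a double bond. The third is C10 and O2, an ester link: C10 carries a carbonyl oxygen and is bonded to C1, and O2 is bonded to C4. Any two bridges make up a six-membered ring, and the all-carbon ring runs through C1, C9, C3, C4, C6 and C7.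

Now the groups. C1 bears one hydrogen. C4 bears a methyl group and no hydrogen. C9, next to C1, bears an acetyl group. C3, between C9 and C4, bears a hydrogen, and C6 and C7 bear one each. The methyl group therefore stands on the bridgehead bonded to the ester oxygen, and the acetyl group stands on an alkene carbon next to the bridgehead bonded to the carbonyl carbon.

Two bonds break in this step: C1-C10 and C4-O2. Each joins a bridgehead to the ester bridge, and no new bond forms between atoms that were apart. C10 and O2 leave as `O=[C:10]=[O:2]`. In that molecule C10-O2 rises to a double bond. The six carbons of the all-carbon ring stay behind as `CC(=O)[c:9]1[cH:1][cH:7][cH:6][c:4](C)[cH:3]1`, a benzene ring. There C1-C9, C1-C7, C4-C3 and C6-C4 gain double-bond character, and the drawn double bonds C9-C3 and C7-C6 become ring bonds of the benzene ring. The acetyl group stays on C9 and the methyl group stays on C4, with C3 between them, and C1, C6 and C7 complete the ring, each with its hydrogen.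

Counted from the minimum at the reactant end of the path, the energies are electronic, at B3LYP-D3(BJ)/def2-SVP in the gas phase; how far a bond has come is measured by the share made of its change in Wiberg bond order from end to end of the path. The barrier comes to 11.3 kcal/mol, the reaction energy to -52.5 kcal/mol. The saddle point has C1-C10 at 1.71 Å (bond order 0.69) and C4-O2 at 1.94 Å (bond order 0.43). 37%: so far, on the mean, the two breaking bonds have come at the saddle point; over 372 steps of the class, computed alike, the median is 39%, and the middle eight tenths run from 36% to 41%: this step lies at the lower edge of that span, within a point of its end. Cut in two at their median reaction energy, -53.4 kcal/mol, these steps stand so: the more downhill half has its saddle points at a median of 39%, the other half at 39%: within a point of each other: in this class the two halves do not part; this step is of the less downhill half. Three classes computed alike, in the order of their median reaction energies, each with that median and with the median of how far the bonds have come at its saddle points: this step's own class, 372 steps: -53.4 kcal/mol, 39%; 1,493 steps of the kind a 1,3-dipolar cycloaddition of a nitrile oxide to an alkene: -34.6 kcal/mol, 26%; 92 steps of the kind an uncatalysed transfer of two hydrogens from an alcohol to an imine: +4.0 kcal/mol, 51%. Over the steps of this step's class the bond in C1-C10's place is the further along at the saddle point in 0 of every 100, the one in C4-O2's place in 83; in 17 the two are level or no call can be made; in this step C4-O2 is the further along. A next step of this step's class has 3 points to allow for around the class's median: eight of ten or more of its steps keep within that. At the more reliable ωB97M-V/def2-TZVP the median reaction energy for the 1,3-dipolar cycloaddition of a nitrile oxide to an alkene would be about -45 kcal/mol in place of -34.6 kcal/mol.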